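`c1ccc([C:4]#[N+:1][S-:2])cc1.CCO[C:9]#[CH:7]>>CCO[c:9]1[c:4](-c2ccccc2)[n:1][s:2][cH:7]1`

`c1ccc([C:4]#[N+:1][S-:2])cc1.C1CC1[C:9]#[CH:7]>>c1ccc(-[c:4]2[n:1][s:2][cH:7][c:9]2C2CC2)cc1`

The pair shown is made of two reactions of a single class: each time, from left to right as drawn, a 1,3-dipolar cycloaddition of a nitrile sulfide to an alkyne.

The one change between the two reactions is the group on C9: an ethoxy group, joined through its oxygen, in the ethoxy member, and a cyclopropyl group, joined through a ring carbon, in the cyclopropyl member. On the left-hand side of each reaction stand two molecules. One is the same in both members: a phenyl ring on C4, with C4 triply bonded to N1 and N1 bonded to S2, a positive charge on N1 and a negative charge on S2. The other is a terminal alkyne, C9 triply bonded to C7, with hydrogen on C7 and the varied group on C9. The right-hand side is a single neutral molecule built on a five-membered ring. That ring runs S2, N1, C4, C9, C7 and back to S2. Two new bonds form, C4-C9 and S2-C7, the same pair in both members. C4-N1 and C9-C7, triple on the left-hand side, are drawn as ring bonds on the right-hand side, and the formal charges on N1 and S2 are gone. The varied group stands directly on C9 on both sides, an atom whose bonds change; in the ring, C9 is the neighbour of C7 and of C4, which carries the phenyl ring.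

Gas phase and electronic energy are common to the four reaction energies; the four numbers rest on the structures optimised at B3LYP-D3(BJ)/def2-SVP; lower means further towards the negative; at 1.0 kcal/mol or less apart, two reaction energies are too close to call; both reaction energies are defined alike: the difference between the separate, relaxed molecules of the two sides, with the left-hand side subtracted.

For the reaction energy at B3LYP-D3(BJ)/def2-SVP the calculation returns -84.3 kcal/mol for the ethoxy member and -77.5 kcal/mol for the cyclopropyl member: the ethoxy member is lower in reaction energy by 6.8 kcal/mol.

The reaction energies at B3LYP-D3(BJ)/def2-TZVP are -80.9 kcal/mol (the ethoxy member) and -74.6 kcal/mol (the cyclopropyl member): a difference of 6.3 kcal/mol, and the ethoxy member lies lower.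

The difference, the cyclopropyl member's reaction energy less the ethoxy member's, is what a formal exchange would cost or give: the cyclopropyl member's reaction forwards together with the ethoxy member's backwards.

As the level changes, the ethoxy member's reaction energy shifts by +3.4 kcal/mol, the cyclopropyl member's by +2.9 kcal/mol; the difference between the two changes by 0.5 kcal/mol, from +6.8 kcal/mol to +6.3 kcal/mol.

The count for this class covers 434 pairs built from 325 reactions: the median shift of a reaction energy is 2.8 kcal/mol in size, the median change of a difference 0.3 kcal/mol; eight in ten differences change by 0.8 kcal/mol or less; for the 229 pairs that can be ranked at B3LYP-D3(BJ)/def2-SVP, the ranking at B3LYP-D3(BJ)/def2-TZVP is the same in 213, reversed in none and too close to call in 16; this pair is one of the pairs counted for the class.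

In the case of one more pair from this class, take the difference at B3LYP-D3(BJ)/def2-TZVP to be its value at B3LYP-D3(BJ)/def2-SVP: within 0.8 kcal/mol of that value eight times out of ten; in 213 of the 229 ranked pairs the lower member stays the same; one reaction energy alone shifts by 2.8 kcal/mol in the median, at least double the 0.3 kcal/mol of a difference; the 0.8 kcal/mol reflects how the differences scatter, not how accurate either level is.

For this pair the rule is off by 0.5 kcal/mol, a miss within the 0.8 kcal/mol that covers eight pairs in ten; and the ethoxy member keeps the lower reaction energy from B3LYP-D3(BJ)/def2-SVP to B3LYP-D3(BJ)/def2-TZVP.

How often such an estimate holds was counted on some computed cases of the class; for further cases it may hold less often.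

With the geometries unchanged, a better level, ωB97M-V/def2-TZVP, gives reaction energies of -90.5 kcal/mol for the ethoxy member and -84.6 kcal/mol for the cyclopropyl member.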